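A: Which bonds form and break in this step? Here it is, a cationic palladium aryl holding acrylonitrile side-on, the aryl being the pyrrole ring of a fluorinated deazaadenine nucleoside: `[Pd+:2]<-1<-2(<-[P:5](c3ccccc3[P:4]1(C)C)(C)C)([c:3]1c3c(N)nc[n:1]c3n([C@H]3[C@H]([OH:7])[C@@H](F)[C@H](O3)CO)c1)<-[CH2:6]=[CH:8]2C#N>>[Pd+:2]<-12(<-[P:4](c3c([P:5]1(C)C)cccc3)(C)C)<-[c:3]1(cn([C@@H]3O[C@H](CO)[C@H](F)[C@H]3[OH:7])c3c1c(nc[n:1]3)N)[CH2:6][C@@H:8]2C#N`

B: In the drawing C3-C6 forms while Pd2-C6 breaks, Pd2-C3 loosens, Pd2-C8 becomes a sigma bond and C8-C6 drops from a double to a single bond.

A: What sort of step is that?

B: The drawing shows an insertion of an alkene into a bond between cationic palladium and an aryl carbon.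

A: What else sits on the metal?

B: In the starting complex Pd2 bears bis(dimethylphosphino)benzene. With the metal, its phosphorus atoms close a five-membered ring. C3 belongs to the pyrrole ring of the base, C8 carries the nitrile group, and C6 is the methylene end of the alkene. The system bears a single positive charge, and the counterion was left out.

A: Which method gave the geometries?

B: The neural network potential OrbMol v2 provided both energies and geometries.

A: How do the ligands stand around the metal?

B: On Pd2, C3 lies opposite P5 at the start and C8 opposite P4 at the end, and no rearranged form was examined. The alkene starts near the plane of the other ligands, so no turn from an upright form is in the barrier.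

A: Does the aryl leave the metal?

B: C3 stays on Pd2 at the end in a looser hold, drawn as an arrow. After the step, C6 links C3 to C8, and C8 sits on the metal, giving a four-membered ring.

B: The forecaster saw the drawing, the kind of step, the method and a note on the starting form, and no number. The forecaster judged that the tight chelate of two strongly donating phosphines and the electron-rich carbon C3 cis to the alkene gave a well-prepared start, with little rotation needed, and it took the barrier to be mostly the real cost of migration. It reasoned that the positive charge made the metal electrophilic and that the pi cloud of the pyrrole-like ring could reach C6, while the cyano group made C6 electrophilic and placed the metal on C8, and on these grounds it expected a fairly low barrier. It judged the exchange of a pi bond for a carbon-carbon sigma bond to be downhill, helped by C3 staying on the metal to fill the vacant site, yet it reasoned that the strong donor opposite the new alkyl and the loss of the aryl sigma bond limited the gain. It expected a four-centred saddle point, moderately early given the exothermicity. It also expected Pd2-C3 to stretch only slightly, because the aryl migrates with its orbital still shared with the metal.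

A: What did the calculation give for the barrier?

B: OrbMol v2 was fitted to ωB97M-V/def2-TZVPD, and a small network trained at that level on similar steps corrected its electronic energies. The electronic energies hold no zero-point energy. The measure is gas-phase electronic energy, from the starting minimum, where nothing else is named. The step takes a climb of 3.4 kcal/mol in electronic energy to the saddle point. The barrier rests on one starting conformer. On the barrier in electronic energy the forecaster said 14.0 kcal/mol, which is 10.6 kcal/mol too high.

A: And at finite temperature?

B: The figure becomes 3.2 kcal/mol as the free energy of activation at 298 K and one atmosphere (low modes after Grimme). The correction enters the electronic energy only, and the thermal terms are the potential's own.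

A: Where does the end lie?

B: The end lies 27.6 kcal/mol below the start in electronic energy, and the free energy of the step at 298 K comes to -24.2 kcal/mol. That leaves a return barrier of 31.0 kcal/mol in electronic energy. The forecast of -13.0 kcal/mol for end minus start in electronic energy proved 14.6 kcal/mol too high.

A: How does the saddle point look?

B: C3-C6 goes from 2.69 Å through 2.10 Å in the transition state to 1.52 Å. For C3-C6 at the transition state the forecast stood at 2.00 Å, 0.10 Å too short. Pd2-C3 goes from 2.05 Å before the step to 2.09 Å in the transition state. On Pd2-C3 at the transition state the forecaster offered 2.12 Å, which is 0.03 Å too long. Pd2-C6 goes from 2.35 Å through 2.37 Å at the saddle to 2.70 Å. At the transition state C8-C6 reads 1.42 Å; it is 1.36 Å before the step and 1.54 Å after the step.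

A: And the other atoms on the metal?

B: Pd2-C8 is 2.17 Å in the transition structure and 2.09 Å after the step. Pd2-P5 runs from 2.34 Å through 2.30 Å at the saddle point to 2.24 Å, and at the saddle point Pd2-P4 stands at 2.27 Å; it is 2.25 Å before the step and 2.33 Å after the step. The angle P5-Pd2-P4 keeps the value 86° from start to end.

A: The sugar hydroxyl carries H7, and N1 sits in the pyrimidine ring of the base. How far apart are they?

B: The contact H7···N1 is 3.6 Å before the step, 3.6 Å at the saddle and 2.1 Å after the step.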